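`C/[C:4](C1OCCO1)=[S+:5]\[O-:3].FC(F)(F)[C:9]#[CH:8]>>C[C@@:4]1(C2OCCO2)[S:5][O:3][C:9](C(F)(F)F)=[CH:8]1`

`CC(C)/[C:4](C)=[S+:5]/[O-:3].FC(F)(F)[C:9]#[CH:8]>>CC(C)[C@@:4]1(C)[S:5][O:3][C:9](C(F)(F)F)=[CH:8]1`

The two reactions shown share their class: either one, taken from left to right as drawn, is a 1,3-dipolar cycloaddition of a sulfine (a thiocarbonyl oxide) to an alkyne.

The single change between the two structures is the group on C4: the 1,3-dioxolan-2-yl member carries a 1,3-dioxolan-2-yl ring there, joined through the carbon between the ring's two oxygen atoms, and the isopropyl member carries an isopropyl group, joined through its central carbon. On the left-hand side of each reaction stand two molecules. One is the sulfine, in which C4 also bears a methyl group and is doubly bonded to S5; S5 carries a formal positive charge and is singly bonded to O3, which carries a formal negative charge. The other is an alkyne, with a hydrogen on C8 and a trifluoromethyl group on C9. On the right-hand side stands one neutral molecule with a ring of five atoms, made up of C4, S5, O3, C9 and C8 in that order. In both reactions C4-C8 forms and O3-C9 forms. C4-S5 drops to a single bond, C8-C9 drops to a double bond, and the formal charges on S5 and O3 are gone. In the drawing, no two atoms bonded on the left-hand side are unbonded on the right-hand side. The changed group stands directly on C4, an atom whose bonds change: on the left-hand side this is the sulfine carbon, and on the right-hand side the ring carbon bonded to S5 and C8.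

The four numbers rest on the structures optimised at B3LYP-D3(BJ)/def2-SVP; lower means further towards the negative; at 1.0 kcal/mol or less apart, two reaction energies are too close to call; neither the kind of energy nor the medium changes: each number is an electronic reaction energy in the gas phase; right-hand side less left-hand side, taken between the separate, relaxed molecules of the two sides: that is either member's reaction energy.

The 1,3-dioxolan-2-yl member has a reaction energy of -68.2 kcal/mol at B3LYP-D3(BJ)/def2-SVP, the isopropyl member one of -64.2 kcal/mol; the two differ by 4.0 kcal/mol, with the 1,3-dioxolan-2-yl member the lower.

For the reaction energy at ωB97M-V/def2-TZVP the calculation returns -56.9 kcal/mol for the 1,3-dioxolan-2-yl member and -52.9 kcal/mol for the isopropyl member: the 1,3-dioxolan-2-yl member is lower in reaction energy by 4.0 kcal/mol.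

Run the isopropyl member's reaction forwards and the 1,3-dioxolan-2-yl member's backwards, on paper: the energy of that exchange is the isopropyl member's reaction energy less the 1,3-dioxolan-2-yl member's.

Between B3LYP-D3(BJ)/def2-SVP and ωB97M-V/def2-TZVP the shifts in reaction energy are +11.3 kcal/mol for the 1,3-dioxolan-2-yl member, +11.3 kcal/mol for the isopropyl member; the difference is +4.0 kcal/mol both times: unchanged to the tenth.

For this class the count runs over 566 pairs, which draw on 461 reactions: a pair's difference changes by a median of 0.6 kcal/mol, against 11.6 kcal/mol for a reaction energy alone, both as sizes; in eight pairs out of ten the change is 1.8 kcal/mol or less; for the 435 pairs that can be ranked at B3LYP-D3(BJ)/def2-SVP, the ranking at ωB97M-V/def2-TZVP is the same in 374, reversed in none and too close to call in 61; this pair is part of that count.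

On a further pair from this class, estimate the difference at ωB97M-V/def2-TZVP by the one at B3LYP-D3(BJ)/def2-SVP; eight times out of ten the two lie within 1.8 kcal/mol; the lower member stays the lower in 374 of 435 pairs that can be ranked; for a single reaction energy the median shift is 11.6 kcal/mol, two times the difference's 0.6 kcal/mol or more; the accuracy of either level is not what these counts test.

In this pair the difference is the same to the tenth at both settings, within the rule's 1.8 kcal/mol; the 1,3-dioxolan-2-yl member stays the lower member, at B3LYP-D3(BJ)/def2-SVP and at ωB97M-V/def2-TZVP.

How often such an estimate holds was counted on some computed cases of the class; for further cases it may hold less often.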